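The forecaster thought of a weak link as soon as the structures came up. I write the step down: `CCC[S@@:7](=[O:1])[S:4][CH3:5]>>CCC[S:7][OH:1].[S:4]=[CH2:5]`. As drawn, from left to right, this step is a syn elimination of a thiosulfinate over five centres, giving a thiocarbonyl compound and a sulfenic acid.

I read the drawing atom by atom. O1 sits on S7. S7 also carries the propyl group. S7 is joined to S4, and S4 is joined to the methyl carbon C5. H5 is one of the hydrogens on C5. The drawing tells me which bonds must change. H5-O1 forms. H5-C5 breaks. S4-S7 breaks. C5-S4 rises to a double bond. S7-O1 drops to a single bond. Two molecules leave the event, one on each side of the broken sulfur-sulfur link.

Now I follow the forecaster's reasoning. The forecaster reasoned that the weak link was S4-S7, already long. It reasoned that O1 was a fair acceptor for the hydrogen, so the ring should close easily. The forecaster judged that a methyl group offers only primary hydrogens, which would be harder to remove. It expected the unstabilized thiocarbonyl product to add to the cost. The forecaster concluded that the climb should be hard but accessible. The forecaster reasoned that sulfur-sulfur stretching would be cheap, so S4-S7 should be well extended at the saddle point. It expected H5-C5 to be clearly stretched as well. The forecaster pictured the breaking and forming in balance, and it concluded that the transition state should be central.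

Now I turn to the calculation, starting with energy. Energies are given in free energy (low modes after Grimme, 1 M) at M06-2X/def2-TZVP//B3LYP-D3(BJ)/def2-SVP in the gas phase and a barrier is counted from the reactant at its lowest located minimum, unless something else is named. The overall step comes with a 12.4 kcal/mol reaction energy in free energy (low modes after Grimme, 1 M) between the separate, relaxed molecules of the two sides at M06-2X/def2-TZVP//B3LYP-D3(BJ)/def2-SVP in the gas phase. For the climb itself, the calculation gives a 22.7 kcal/mol barrier in free energy (low modes after Grimme, 1 M) above the reactant at its lowest located minimum at M06-2X/def2-TZVP//B3LYP-D3(BJ)/def2-SVP in the gas phase. The blind forecast of 32.0 kcal/mol for the barrier in free energy (low modes after Grimme, 1 M) above the reactant at its lowest located minimum at M06-2X/def2-TZVP//B3LYP-D3(BJ)/def2-SVP in the gas phase lies 9.3 kcal/mol over the calculated value.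

Next I go to the geometry, and I take the carbon end of the hydrogen. The calculation has an H5-C5 distance of 1.11 Å at the reactant end of the path and an H5-C5 distance of 1.42 Å at the transition state. The forecast of 1.38 Å for H5-C5 is 0.04 Å shorter than the calculated value and counts as a hit.

Now the sulfur link. The optimised structure has an S4-S7 distance of 2.22 Å at the reactant end of the path and an S4-S7 distance of 2.58 Å at the transition state. The forecast of 2.55 Å for S4-S7 is 0.03 Å shorter than the calculated value and counts as a hit.

I still need the oxygen end of the hydrogen. The new bond shows an H5-O1 distance of 1.19 Å and an H5-O1 distance of 0.99 Å at the product end of the path. The reacting atoms form a ring of five atoms at the transition state. That ring has an angle H5-C5-S4-S7 of -2° at the transition state.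

What moves at the saddle point? It has a single imaginary frequency of 1145i cm-1. Of the stretching of the three forming and breaking bonds in the imaginary mode, H5-C5 makes up 53%. Of the stretching of the three forming and breaking bonds in the imaginary mode, H5-O1 makes up 47%. Of the stretching of the three forming and breaking bonds in the imaginary mode, S4-S7 makes up 0%.

How far have the bonds come? By bond order is meant the Wiberg bond order in the IAO basis, by charge the IAO charge, at B3LYP-D3(BJ)/def2-SVP. The saddle point carries an H5-C5 bond order of 0.40 at the transition state, an S4-S7 bond order of 0.42 and an H5-O1 bond order of 0.49. On average the three forming and breaking bonds stand at 59% of their change in bond order. Along the path the bonds change in one stage. The blind forecast that the transition state would be central holds: the saddle point is central.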